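`Clc1ccc([C:2]#[N+:8][S-:7])cc1.C[C:6]#[C:1]Br`

Two bonds have to be made, C2-C1 and S7-C6, and the drawing that carries those labels is `Clc1ccc([C:2]#[N+:8][S-:7])cc1.C[C:6]#[C:1]Br>>C[c:6]1[s:7][n:8][c:2](-c2ccc(Cl)cc2)[c:1]1Br`. On the left, C2 holds the chlorinated benzene ring and is triple-bonded to N8, which carries the plus charge, while S7 on N8 carries the minus charge. The other molecule is a short alkyne: C6 holds a methyl group and C1 holds a bromine. The labels settle which end goes where, with C2 meeting the bromine-bearing C1 and S7 meeting the methyl-bearing C6. The new ring has five atoms, in the order S7, N8, C2, C1, C6. C2-N8 and C1-C6 are drawn as triple bonds on the left and as ring bonds on the right.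

The step drawn here, read from left to right, is a 1,3-dipolar cycloaddition of a nitrile sulfide to an alkyne.

When I plan a reaction from a drawing, I want a barrier I can write down, and I want to know how much that figure depends on the method behind it. The saddle point and the minima on both sides were optimised at B3LYP-D3(BJ)/def2-SVP, and the other levels here are single points on those structures. How high is the barrier at the level of the optimisation? What does each single point give? How far does each one differ from the level of the optimisation?

Unless something else is named, an energy here is an electronic energy at B3LYP-D3(BJ)/def2-SVP in the gas phase, and a barrier is counted from the separated molecules.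

The step costs a 9.0 kcal/mol barrier in electronic energy above the separated molecules at B3LYP-D3(BJ)/def2-SVP in the gas phase. Changing the basis set brings an 8.9 kcal/mol barrier in electronic energy above the separated molecules at B3LYP-D3(BJ)/6-31G(d)//B3LYP-D3(BJ)/def2-SVP in the gas phase. Two single points at other levels come next, and the first yields an 18.4 kcal/mol barrier in electronic energy above the separated molecules at B3LYP/def2-SVP//B3LYP-D3(BJ)/def2-SVP in the gas phase. Its partner on the other basis set yields an 18.3 kcal/mol barrier in electronic energy above the separated molecules at B3LYP/6-31G(d)//B3LYP-D3(BJ)/def2-SVP in the gas phase. Two levels remain. One of them gives a 13.7 kcal/mol barrier in electronic energy above the separated molecules at M06-2X/6-31G(d)//B3LYP-D3(BJ)/def2-SVP in the gas phase, and the last gives a 13.2 kcal/mol barrier in electronic energy above the separated molecules at ωB97X-D/def2-SVP//B3LYP-D3(BJ)/def2-SVP in the gas phase.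

Now the far end of the path, from the two starting molecules to the finished ring, taken in the same order. The calculation starts with a reaction energy in electronic energy between the separate, relaxed molecules of the two sides at B3LYP-D3(BJ)/def2-SVP in the gas phase that comes to -81.8 kcal/mol. Next stands a reaction energy in electronic energy between the separate, relaxed molecules of the two sides at B3LYP-D3(BJ)/6-31G(d)//B3LYP-D3(BJ)/def2-SVP in the gas phase that comes to -83.4 kcal/mol. The following pair begins with a reaction energy in electronic energy between the separate, relaxed molecules of the two sides at B3LYP/def2-SVP//B3LYP-D3(BJ)/def2-SVP in the gas phase that comes to -71.5 kcal/mol. Beside it stands a reaction energy in electronic energy between the separate, relaxed molecules of the two sides at B3LYP/6-31G(d)//B3LYP-D3(BJ)/def2-SVP in the gas phase that comes to -73.2 kcal/mol. The remaining two are a reaction energy in electronic energy between the separate, relaxed molecules of the two sides at M06-2X/6-31G(d)//B3LYP-D3(BJ)/def2-SVP in the gas phase that comes to -84.9 kcal/mol and a reaction energy in electronic energy between the separate, relaxed molecules of the two sides at ωB97X-D/def2-SVP//B3LYP-D3(BJ)/def2-SVP in the gas phase that comes to -87.4 kcal/mol.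

Back to the barrier, with each single point held against the level of the optimisation. Beginning with the change of basis set, set against B3LYP-D3(BJ)/def2-SVP, B3LYP-D3(BJ)/6-31G(d)//B3LYP-D3(BJ)/def2-SVP moves the barrier, counted from the separated molecules, by 0.1 kcal/mol, which counts as about the same, both in electronic energy in the gas phase. For the next level in line, set against B3LYP-D3(BJ)/def2-SVP, B3LYP/def2-SVP//B3LYP-D3(BJ)/def2-SVP raises the barrier, counted from the separated molecules, by 9.4 kcal/mol, both in electronic energy in the gas phase. Its partner comes out like this: set against B3LYP-D3(BJ)/def2-SVP, B3LYP/6-31G(d)//B3LYP-D3(BJ)/def2-SVP raises the barrier, counted from the separated molecules, by 9.3 kcal/mol, both in electronic energy in the gas phase. Then, set against B3LYP-D3(BJ)/def2-SVP, M06-2X/6-31G(d)//B3LYP-D3(BJ)/def2-SVP raises the barrier, counted from the separated molecules, by 4.7 kcal/mol, both in electronic energy in the gas phase. Finally, set against B3LYP-D3(BJ)/def2-SVP, ωB97X-D/def2-SVP//B3LYP-D3(BJ)/def2-SVP raises the barrier, counted from the separated molecules, by 4.2 kcal/mol, both in electronic energy in the gas phase.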